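Let us begin with what the forecaster could see and what it could not. It had the structures, the bonds that change, the level, the medium and the questions. It had no number from the calculation. We can put the same drawing on the board and stand where it stood. The step is `CC(=O)OCc1cccc([C:8]2=[CH:5][C:9](=[O:7])[C:6](=[O:1])[O:4]2)c1>>CC(=O)OCc1cccc([C:8]([CH:5]=[C:9]=[O:7])=[O:4])c1.[C-:6]#[O+:1]`. As drawn, from left to right, this step is a loss of carbon monoxide from a furan-2,3-dione to an alpha-oxoketene.

Let us walk round the drawing. The reactant holds a five-membered ring. In that ring C6 carries O1 and sits between O4 and C9, C9 carries O7, and C8 carries the arene. Two bonds break, O4-C6 and C6-C9, and both of them end at C6. That carbon leaves with O1 as carbon monoxide. In the drawn product, O4-C8 rises to a double bond, C5-C8 drops to a single bond, C9-C5 rises to a double bond, and C6-O1 rises to a triple bond.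

Now we follow the forecaster's thinking, from the structures alone. The forecaster thought that the two bonds to C6 should break out of step. It reasoned that a link between two carbonyl carbons should be intrinsically weak and polarised toward cleavage. It argued that stretching C6-C9 would let charge flow into the O7 carbonyl and build the ketene fragment. The forecaster reasoned that O4-C6 would have partial double-bond character from the lone pairs of O4. It concluded that this bond should resist stretching. The forecaster expected C6-C9 to be long already at the transition state, and it expected O4-C6 to stay close to its ester value. On the height of the climb, the forecaster assumed that the step would need heating and would run cleanly without a catalyst. The forecaster inferred its barrier from that need for heat. The forecaster reasoned that the step should be somewhat endothermic in electronic energy, and that the transition state should sit neither very early nor very late. It judged that an advanced C6-C9 cleavage set against a largely intact O4-C6 should make the transition state central.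

Now we open the calculation and go to the saddle point. The search ends on a structure with a single imaginary frequency of 275i cm-1, and the path has a single stage.

How far has each bond stretched? Take the ring bond O4-C6. The optimised structures have an O4-C6 distance of 1.39 Å at the reactant end of the path and an O4-C6 distance of 2.06 Å at the transition state. The forecast of 1.55 Å for O4-C6 is 0.51 Å shorter than the calculated value.

Now C6-C9, the other bond to the departing carbon. The same two structures have a C6-C9 distance of 1.56 Å at the reactant end of the path and a C6-C9 distance of 2.07 Å at the transition state. The forecast of 2.15 Å for C6-C9 is 0.08 Å longer than the calculated value and counts as a hit.

What does the motion across the saddle look like? O4-C6 makes up 36% of the stretching of the two breaking bonds in the imaginary mode, and C6-C9 makes up 64% of the stretching of the two breaking bonds in the imaginary mode.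

Next we want the electrons as well as the distances. Bond orders are Wiberg bond orders in the IAO basis and charges are IAO charges, at B3LYP-D3(BJ)/def2-SVP. The two breaking bonds carry an O4-C6 bond order of 0.26 at the transition state and a C6-C9 bond order of 0.36. What is happening in the skeleton that stays behind? Around the ring we find an O4-C8 bond order of 1.55, a C5-C8 bond order of 1.21 and a C9-C5 bond order of 1.44. The two exocyclic carbonyl groups carry a C6-O1 bond order of 2.38 and a C9-O7 bond order of 1.95. The departing carbon shows 0.47 e on C6 at the reactant end of the path and 0.27 e on C6 at the transition state. The ring oxygen shows -0.32 e on O4 at the reactant end of the path and -0.42 e on O4 at the transition state.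

How far along are the two cleavages? O4-C6 stands at 75% of its change in bond order, and C6-C9 stands at 59% of its change in bond order. The two breaking bonds have made 67% of their change in bond order on average. Along the path C6-C9 lags behind O4-C6, with a synchronicity of 0.88 at the transition state. The forecaster's guess that C6-C9 would break ahead of O4-C6 does not hold. Now for the place of this saddle point on the path. The blind forecast that the transition state would be central does not hold: this is a late transition state.

That leaves the energy, which we have kept for the end of the board. Energies are given in electronic energy at ωB97M-V/def2-TZVP//B3LYP-D3(BJ)/def2-SVP in the gas phase, unless something else is named, and a barrier is counted from the minimum at the reactant end of the path. The step as a whole comes to a 12.0 kcal/mol reaction energy in electronic energy between the minima at the two ends of the path at ωB97M-V/def2-TZVP//B3LYP-D3(BJ)/def2-SVP in the gas phase. For the climb itself the calculation gives a barrier of 27.9 kcal/mol in electronic energy above the minimum at the reactant end of the path at ωB97M-V/def2-TZVP//B3LYP-D3(BJ)/def2-SVP in the gas phase. The blind forecast of 33.0 kcal/mol for the barrier in electronic energy above the minimum at the reactant end of the path at ωB97M-V/def2-TZVP//B3LYP-D3(BJ)/def2-SVP in the gas phase lies 5.1 kcal/mol over the calculated value.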